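Question: in `C[C:4]1=[CH:1][C@@H:7](F)[O:5]1>>C[C:4](/[CH:1]=[CH:7]\F)=[O:5]`, which bonds change, and what does the calculation give for the barrier of the step?

On the left, C4 carries a methyl group, C7 carries a fluorine and a hydrogen, C1 carries one hydrogen, and O5 carries no substituent. C7 is the one stereocentre of the molecule. The step drawn here, read from left to right, is a four-electron ring opening of a 2H-oxete.

The reactant holds a ring of four atoms, which run C4, C1, C7, O5 and back to C4. One double bond stands in this ring, C4-C1, with the methyl group on its C4 end and the hydrogen on its C1 end. The remaining three ring bonds are drawn single. O5 links C4 to C7, which places the methyl-bearing carbon and the fluorine-bearing carbon on either side of the ring oxygen. C1 is the other link between those two carbons. The fluorine therefore stands on a saturated carbon bonded to both the ring oxygen and the alkene carbon C1.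

Four bonds change, and all four belong to the ring. O5-C7 breaks, and this is the one bond that is lost. No bond forms between atoms that were unbonded in the reactant. C4-C1 drops to a single bond. O5-C4 rises to a double bond. C1-C7 rises to a double bond. The methyl group, the fluorine and the hydrogens stay on the atoms that bore them, and reactant and product are isomers.

The product is an open chain with no ring. New in it are a carbonyl group at C4 and a carbon-carbon double bond between C1 and C7, whose fluorine stands on the same side as C4 as drawn.

Both barriers count from the reactant at its lowest located minimum, at B3LYP-D3(BJ)/def2-SVP, with geometries and harmonic frequencies of that level, as an ideal gas at 298.15 K and 1 atm; in this class one molecule passes through the saddle point. Added here are the changes in zero-point energy and thermal enthalpy and the entropy term, which is minus the temperature times the change in entropy. The barrier goes from 30.7 kcal/mol in electronic energy to 28.1 kcal/mol in free energy: by -2.6 kcal/mol. The entropy term alone comes to -0.8 kcal/mol: a single molecule keeps its translation and nearly all its rotation on the way to the saddle point. Over 212 counted reactions of the class: a median of -1.9 kcal/mol, -2.6 kcal/mol to -1.0 kcal/mol for four in five; here it lies at the lower end of that range. What to try on a further reaction of the class: take off 1.9 kcal/mol, allow a margin of 0.9 kcal/mol; at least four cases in five stayed inside that. 30.7 kcal/mol less 1.9 kcal/mol leaves 28.8 kcal/mol; computed: 28.1 kcal/mol; the gap, 0.7 kcal/mol, lies inside the margin.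

How often such an estimate holds was counted on some computed cases of the class; for further cases it may hold less often.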